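Consider the reaction `C#[C:5][NH:7]C[C:6](=O)[O:9]C>>O=[C:6]1C[NH:7]1.C#[C:5][O:9]C`, in which one molecule gives two. How high is the barrier, and how long are the four changing bonds N7-C6, O9-C5, C6-O9 and N7-C5 at the transition state? On the convention wanted: energies are given in electronic energy at B3LYP-D3/TZVP in the gas phase, unless something else is named, and a barrier is counted from the reactant as the data set optimised it on its own. The energies are the RGD1 data set's own, at B3LYP-D3/TZVP; the set assigned the saddle point to this reaction with a trained classifier and reports no path followed from it at a DFT level; bond orders and charges are ours, at B3LYP-D3(BJ)/def2-SVP on the data set's geometries.

What does the reactant look like? In `C#[C:5][NH:7]C[C:6](=O)[O:9]C` the nitrogen N7 carries the alkyne carbon C5, one hydrogen and a methylene group. That methylene group is bonded to the ester carbon C6, and C6 carries the carbonyl oxygen and the methoxy oxygen O9.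

What do the products look like? In `O=[C:6]1C[NH:7]1` N7, the methylene carbon and C6 make a ring of three atoms, with the carbonyl oxygen still on C6. In `C#[C:5][O:9]C` the alkyne carbon C5 is bonded to O9, which keeps its methyl group.

Which bonds change? Setting the two sides next to each other gives four. N7-C6 forms and closes the small ring. O9-C5 forms and gives the alkynyl ether. C6-O9 breaks, and N7-C5 breaks. The ethynyl group and the methoxy group have left their old partners and joined each other.

What kind of transition state does that mean? The four reacting atoms N7, C6, O9 and C5 form a ring of four atoms, each bonded to the next by one of the changing bonds.

How long are these bonds at the saddle point? The calculation gives 1.69 Å for N7-C6 and 1.46 Å for O9-C5 and 2.10 Å for C6-O9 and 1.49 Å for N7-C5 at the transition state.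

How much bonding do these lengths stand for? Here by bond order is meant the Wiberg bond order in the IAO basis, by charge the IAO charge, at B3LYP-D3(BJ)/def2-SVP on the data set's geometries. For the two new bonds, the bond order of N7-C6 at the transition state, 0.57, is smaller than that of O9-C5, 0.83. For the two old ones, the bond order of N7-C5 at the transition state, 0.85, is larger than that of C6-O9, 0.22.

How far has each bond come between its reactant and product values? For the pair at the ester carbon, C6-O9 has made 80% of its change in bond order at the transition state, and N7-C6 has made 47% of its change in bond order. For the pair at the alkyne carbon, O9-C5 has made 72% of its change in bond order, and N7-C5 has made 24% of its change in bond order.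

How evenly do the four bonds share the change? The calculation gives a synchronicity of 0.76 at the transition state, and on average the four forming and breaking bonds stand at 55% of their change in bond order at the transition state.

How high is the saddle point? The calculation gives a barrier of 102.0 kcal/mol in electronic energy at B3LYP-D3/TZVP in the gas phase (above the reactant as the data set optimised it on its own).

Where do the two products stand in energy? The calculation gives a reaction energy of 60.7 kcal/mol in electronic energy at B3LYP-D3/TZVP in the gas phase (between the molecules of the two sides, each as the data set optimised it on its own).

What is left for the way back? The calculation gives a reverse barrier of 41.3 kcal/mol in electronic energy at B3LYP-D3/TZVP in the gas phase (above the separate products, each as the data set optimised it on its own).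

Answer: a barrier of 102.0 kcal/mol in electronic energy at B3LYP-D3/TZVP in the gas phase (above the reactant as the data set optimised it on its own); N7-C6 at 1.69 Å and O9-C5 at 1.46 Å and C6-O9 at 2.10 Å and N7-C5 at 1.49 Å at the transition state.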